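What happens at the named atoms in the step `[H]/N=[C:7](/C)[C:5](C)(C)[NH:2][CH3:1]>>C[C-:5](C)[NH+:2]=[CH2:1].[H]/N=[CH:7]/C`? The reactant `[H]/N=[C:7](/C)[C:5](C)(C)[NH:2][CH3:1]` is one open-chain molecule, an imine joined to a secondary amine through a carbon that bears no hydrogen. C5 is that carbon: it bears two methyl groups, the amine nitrogen N2 and the imine carbon C7. N2 bears one hydrogen and the methyl carbon C1, and H1 is one of the three hydrogens on C1. C7 bears a methyl group and is double-bonded to a nitrogen that carries one hydrogen. By its class are meant the steps of two public data sets, computed anew, that share its pattern of bonds formed, broken and changed in order between the same elements.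

Two bonds break and one forms in the same step: C1-H1 breaks, C5-C7 breaks and C7-H1 forms. C1 and C7 are linked through N2 and C5, so H1 passes between the two ends of a chain of four heavy atoms. C5-C7 is the single bond that joins the two halves of the reactant, so one molecule gives two. No ring is drawn in any of the three species. The products are `[CH2:1]=[NH+:2][C-:5](C)C` and `[H]/N=[CH:7]/C`. In the first, C5 bears a formal negative charge beside its two methyl groups; N2 bears a formal positive charge beside its hydrogen and is drawn with a double bond to C1, now a methylene end. In the second, ethanimine, C7 bears the former H1 in the place of C5, beside its methyl group and its double bond to nitrogen.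

Barriers from the minimum at the reactant end of the path, in electronic energy, in the gas phase, on geometries optimised at B3LYP-D3(BJ)/def2-SVP. From M06-2X/def2-TZVP to ωB97M-V/def2-TZVP this step's barrier goes from 72.5 kcal/mol to 73.3 kcal/mol: by +0.8 kcal/mol. Of its class 79 steps are computed alike: for them that move has a median of +0.4 kcal/mol, and eight of ten lie between -0.1 kcal/mol and +0.8 kcal/mol: this step lies at the upper edge of that span. Between M06-2X/def2-TZVP and ωB97M-V/def2-TZVP the class's median move is small, +0.4 kcal/mol: on a next step of this class computed alike it is the allowance that counts: 0.5 kcal/mol around the barrier at M06-2X/def2-TZVP with the median added, as in eight of ten or more of these steps. This step's own sum, 72.9 kcal/mol, misses its barrier at ωB97M-V/def2-TZVP by 0.4 kcal/mol: within the allowance; with nothing added the two barriers lie 0.8 kcal/mol apart; this step is one of the 79 steps counted.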